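How high is the barrier here? I turn to the drawing.

`CC(=O)OC[C@]12CCCC(C)(C)[C@@H]3[C@H]1[C@@]1(CO1)[C:4](=[O:5])C[C@@H]32.[IrH+:3]<-1<-2<-3<-4<-5([N](S(c6ccc(C)cc6)(=O)=O)CC[NH2:1]5)<-[c]5(C)[c]4(C)[c]3(C)[c-]2(C)[c]15C>>CC(=O)OC[C@]12CCCC(C)(C)[C@@H]3[C@H]1[C@@]1(CO1)[C@@H:4]([OH:5])C[C@@H]32.[Ir+:3]<-1<-2<-3<-45([N](S(=O)(=O)c6ccc(C)cc6)CC[NH:1]5)<-[c]5([c]1([c]2([c-]3(C)[c]45C)C)C)C`

A neural network potential named OrbMol v2 gave both energies and geometries. I start with the metal. In the starting complex Ir3 bears pentamethylcyclopentadienyl and a tosylated ethylenediamine. H3 sits on Ir3 as well, and H1 sits on N1, the amine nitrogen of that diamine. The whole is neutral, as the charges drawn on the metal and on its ring cancel. The partner is a ring ketone, with C4 double-bonded to O5. Its skeleton joins a cyclobutane, a cyclohexanone and a cycloheptane. An epoxide shares one carbon with the cyclohexanone, and that carbon is bonded to C4. An acetoxymethyl group and a gem-dimethyl carbon belong to the cycloheptane. The change drawn is a transfer of two hydrogens, one from iridium and one from nitrogen, to a carbonyl group. As drawn, C4-H3 and O5-H1 form while Ir3-H3 and N1-H1 break. At the start and at the end the two molecules lie together as one complex.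

The forecaster had the structures, the type of step, the method and a remark on the start, and no number. The forecaster took the iridium hydride as electron-rich, with the methyl-bearing ring pushing density onto the metal, and reckoned that H3 would leave readily as a hydride. It saw the sulfonyl group on the neighbouring nitrogen pulling density away, which made H1 on N1 fairly acidic and stabilised the amido product. It judged C4 more electrophilic for the nearby epoxide oxygen, which pointed to a lower barrier and a somewhat early saddle point, though the adjacent quaternary centre and the fused skeleton hindered approach and clashed with the methyl-rich ring on the metal. It pictured a concerted but asynchronous outer-sphere step, with H3 moving well towards C4 and H1 staying largely on N1 or shifting late, guided by a hydrogen bond to O5. With that hydrogen bond probably present in the start, it settled on a modest barrier, held up by steric strain. It set the lost carbonyl pi bond and metal-hydride bond against the new carbon-hydrogen and oxygen-hydrogen bonds, added the relief of the strained ketone, and predicted slight exothermicity. At the saddle it expected the bond from Ir3 to H3 to stretch only modestly, with C4-H3 still long.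

OrbMol v2 approximates ωB97M-V/def2-TZVPD, and a small network taught at this level on like steps corrected its electronic energies. How high is the top, then? Numbers mean gas-phase electronic energy, counted from the starting form. The step takes a climb of 37.4 kcal/mol to the saddle point. Just one starting conformer and arrangement of the partners was followed. On the barrier the forecaster named 9.0 kcal/mol, which is 28.4 kcal/mol too low. The end lies 14.6 kcal/mol above the start, which leaves a barrier that comes to 22.8 kcal/mol for the way back. The guess for end minus start, -3.0 kcal/mol, was 17.6 kcal/mol too low. The electronic energies hold no zero-point energy, while a hydrogen moves in this step.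

I follow H3 first. At the outset Ir3-H3 is 1.59 Å, at the top 2.07 Å. For Ir3-H3 at the saddle point the guess stood at 1.72 Å, 0.35 Å too short. C4-H3 moves from 1.24 Å at the top to 1.09 Å at the finish. For C4-H3 in the transition structure the guess was 1.55 Å, 0.31 Å too long. The hydride still bridges metal and carbon at the saddle point, nearer to carbon, while the proton is on the move. The angle Ir3-H3-C4 measures 138° at the top. Then I follow H1. N1-H1 is 1.02 Å at the outset and 1.13 Å at the top, and O5-H1 is 0.97 Å at the finish. No length is given for O5-H1 at the saddle point, where the method is less sure. The angle N1-H1-O5 is 159° at the top. Last, I check the heavy atoms. Ir3-N1 runs from 2.15 Å through 2.10 Å at the top to 1.93 Å. O5-C4 measures 1.33 Å at the top, against 1.21 Å at the outset and 1.43 Å at the finish. The earlier and later steps of the cycle were not computed.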